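The bonds that have to be broken in `COC[C@H:2]1[CH2:8][C@H:5]2[CH:10]=[CH:11][C@@H:9]1[CH:7]=[CH:3]2>>COC[CH:2]=[CH2:8].[cH:5]1[cH:10][cH:11][cH:9][cH:7][cH:3]1` are C5-C8 and C9-C2, and the bond that has to become double is C2-C8. As drawn, from left to right, this step is a retro-Diels-Alder loss of an alkene from a bicyclooctadiene to an arene. The reactant `COC[C@H:2]1[CH2:8][C@H:5]2[CH:10]=[CH:11][C@@H:9]1[CH:7]=[CH:3]2` has two bridgehead carbons, C5 and C9, each bearing one hydrogen and linked by three two-carbon bridges. The bridge through C8 and C2 is saturated: C8 is a methylene, and C2 carries one hydrogen and the methoxymethyl group. The other two bridges, through C10 and C11 and through C3 and C7, each hold a drawn double bond, C10-C11 and C7-C3. The saturated bridge leaves as the alkene `[CH2:8]=[CH:2]COC`. The six carbons C5, C10, C11, C9, C7 and C3 already form a ring in the reactant, and they make up `[cH:5]1[cH:10][cH:11][cH:9][cH:7][cH:3]1`, where C5-C10, C5-C3, C11-C9, C9-C7, C10-C11 and C7-C3 are all drawn alike as ring bonds of benzene. C2, C5 and C9 are stereocentres as drawn, and the products hold none. The structures are the gas-phase ones throughout, and a solvent model is laid on them in single-point calculations; all barriers rest on electronic energies from B3LYP-D3(BJ)/def2-SVP; as its zero a barrier has the reactant at its lowest located minimum. This step's barrier stands at 30.0 kcal/mol in the gas phase and at 29.1 kcal/mol in a conductor-like polarizable continuum model of acetonitrile; that makes a shift of -0.9 kcal/mol. Taking the 158 counted steps of the class together, a median shift of -0.7 kcal/mol is found, and a span of -1.2 kcal/mol to -0.1 kcal/mol for eight of ten; this step is one of the counted; it lies within that span. For a further step that belongs to this class, take 0.7 kcal/mol off its barrier in the gas phase to estimate the one in the conductor-like model of acetonitrile, in most cases within 0.6 kcal/mol, the farthest that the span runs from its median; no error of a continuum model is in that margin, only the spread of the shift; the margin of this class is larger than half of its median shift (0.6 kcal/mol against 0.7 kcal/mol): in eight of ten counted steps the barrier shifts the same way, by -1.2 kcal/mol at one end and -0.1 kcal/mol at the other. With this step's own numbers the rule reads 30.0 kcal/mol less 0.7 kcal/mol, or 29.3 kcal/mol, beside 29.1 kcal/mol computed in the conductor-like model of acetonitrile; the two lie 0.2 kcal/mol apart, inside the margin; had nothing been taken off, 0.9 kcal/mol would lie between the two.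

How often such an estimate holds was counted on some computed cases of the class; for further cases it may hold less often.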